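How high is the barrier when a methyl radical adds to this ring, and how long is the new bond at the saddle point?

Let us begin with the forecaster, who could see the structures, the bonds that change and what was asked, and saw no number from the calculation. Here is the step as drawn: `[C@H]1([C@H]([C@@H]([C@@H](O)[C@@H](O[c:1]2c(O)cc[c:3]([cH:5]2)/C=C/c2cc(cc(O)c2)O)O1)O)O)CO.[CH3:8]>>[C@@H]1(CO)[C@H]([C@H](O)[C@H]([C@H](O1)O[C:1]1[C@H:5]([C:3](/C=C/c2cc(cc(O)c2)O)=CC=C1O)[CH3:8])O)O`

The step is an addition of a small carbon radical to a ring carbon of a six-membered aromatic ring.

In the substrate C1 bears the sugar through an oxygen, C3 bears the styryl arm, and C5 between them bears a hydrogen. In the product C5 bears the methyl carbon C8 as well. C5-C8 forms, and C1-C5 and C5-C3 each drop to a single bond.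

The forecaster reasoned that giving up the aromatic character of the ring would create the barrier. It expected the unpaired electron to spread over C1, C3 and the ring carbon para to C5. It expected spin at C3 to run on into the vinyl bridge and the second aromatic ring. The forecaster judged that this spreading should lower the barrier relative to benzene. It thought that part of this gain would be felt at the saddle point. The forecaster assumed that the two substituted neighbours of C5 would matter only slightly to a methyl radical. The forecaster concluded with one figure for the barrier and one for C5-C8 in the transition structure.

Now for the energies. Barriers count from the isolated molecules, in gas-phase electronic energy. The source of geometries and energies is OrbMol v2, a neural network potential.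

The whole step comes out with a reaction energy that comes to -20.9 kcal/mol between the isolated, relaxed molecules of the two sides. The addition itself has a barrier of 6.6 kcal/mol, and the blind guess of 6.0 kcal/mol for the barrier lay 0.6 kcal/mol too low. The path was traced from one starting conformer.

Turn next to the two ring bonds at C5. The ring carries C1-C5 measuring 1.38 Å at the start of the path and C5-C3 at 1.40 Å at the reactant end of the path. Next come C1-C5 at 1.41 Å in the transition structure and C5-C3 at 1.42 Å in the transition structure. Then the computation finds C1-C5 of length 1.50 Å at the product end and C5-C3 at 1.51 Å at the product end.

The new bond comes to C5-C8 at 1.55 Å at the path's product end. The geometry you asked about is C5-C8 at 2.23 Å at the saddle, and the guess of 2.30 Å for C5-C8 proved 0.07 Å too long. The potential mimics ωB97M-V/def2-TZVPD. The energy of the separated reactants was raised by four tenths of a kcal/mol, a shift fitted to DFT on similar steps.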